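Student: What happens, bond by bond, when the two ends of this phenoxy-bearing chain meet?

Tutor: Start from the drawing: `c1ccc(O[C:8](/[CH:7]=[CH:11]\[CH:3]=[CH:9]/[CH:5]=[CH2:2])=[CH2:1])cc1>>c1ccc(O/[C:8]2=[CH:7]/[CH:11]=[CH:3]\[CH:9]=[CH:5]/[CH2:2][CH2:1]2)cc1`. The atoms at the two ends of the chain are C1 and C2, and both are methylene ends. C1 is bonded to C8, and C8 carries the phenoxy group through its oxygen. C2 is bonded to C5, which carries a hydrogen and no other substituent. The one bond that has to form is C2-C1. In the drawing, C8-C1, C11-C7, C9-C3 and C2-C5 drop to single bonds, while C7-C8, C3-C11 and C5-C9 rise to double bonds. The product, `C1=C\C=C(\Oc2ccccc2)CC\C=C/1`, holds an eight-membered ring.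

What is open? How long is the new bond at the saddle point, how far have the chain's bonds moved by then, and do the two end atoms change their charges on the way? Bond orders are Wiberg bond orders in the IAO basis and charges are IAO charges, at B3LYP-D3(BJ)/def2-SVP.

The optimised saddle point has C2-C1 measuring 2.41 Å at the transition state and a C2-C1 bond order of 0.25. For comparison, the finished ring has C2-C1 measuring 1.53 Å at the product end of the path. C2-C1 has covered 22% of the way to its product bond order at the transition state. Of the bonds drawn double in the reactant, the two at the ends of the chain show a C8-C1 bond order of 1.54 and a C2-C5 bond order of 1.60. The two inner ones show a C11-C7 bond order of 1.55 and a C9-C3 bond order of 1.53. The bonds drawn single in the reactant show a C7-C8 bond order of 1.25, a C3-C11 bond order of 1.31 and a C5-C9 bond order of 1.30. This is an early transition state.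

Now the end atoms. The path starts with C1 with a charge of -0.35 e at the reactant end of the path and C2 with a charge of -0.26 e. The saddle point has C1 with a charge of -0.31 e at the transition state and C2 with a charge of -0.24 e.

The step drawn here, read from left to right, is an 8 pi electrocyclic ring closure of an octatetraene. The overall barrier would be counted from the lowest conformer of the tetraene; the reactant end of the computed path is a coiled form of the chain that lies above that conformer, so a height counted from that end is smaller and is not the overall barrier of the reaction.

How high is the barrier, and where does the step end? Unless something else is named, barriers are counted from the minimum at the reactant end of the path and given in free energy (low modes after Grimme, 1 atm), in the gas phase, at ωB97M-V/def2-TZVP//B3LYP-D3(BJ)/def2-SVP. The calculation gives a 6.8 kcal/mol barrier at ωB97M-V/def2-TZVP//B3LYP-D3(BJ)/def2-SVP in the gas phase, in free energy (low modes after Grimme, 1 atm), above the minimum at the reactant end of the path. Closing the ring comes with a reaction energy of -22.3 kcal/mol at ωB97M-V/def2-TZVP//B3LYP-D3(BJ)/def2-SVP in the gas phase, in free energy (low modes after Grimme, 1 atm), between the minima at the two ends of the path.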